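I begin with the ring of atoms in which the bonds change, and I read it off the drawn step: `C[Se@:1](=[O:2])[CH2:7][CH2:8]c1ccco1>>C[Se:1][OH:2].c1coc([CH:8]=[CH2:7])c1`. Se1, O2, H8, C8 and C7 make up a ring of five atoms at the transition state. O2 sits on Se1, C7 is bonded to Se1, and C8 carries H8 and the furan ring. I commit to the changes. H8-C8 breaks and H8-O2 forms. C7-Se1 breaks too. C8-C7 rises to a double bond. Se1-O2 drops to a single bond. The step drawn here, read from left to right, is a selenoxide syn elimination.

Two questions stand open. How high is the saddle point? And which number do I call the barrier?

I fix the convention now: energies are given in electronic energy at ωB97M-V/def2-TZVP//B3LYP-D3(BJ)/def2-SVP in the gas phase, unless something else is named, and a barrier is counted from the reactant at its lowest located minimum.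

The calculation gives a barrier of 23.1 kcal/mol in electronic energy above the reactant at its lowest located minimum at ωB97M-V/def2-TZVP//B3LYP-D3(BJ)/def2-SVP in the gas phase. That is my starting number, and I go through the kinds of energy one at a time.

Zero-point energy is the vibrational energy that a molecule keeps even in its lowest vibrational state. With that term included, I write down a barrier of 19.7 kcal/mol in electronic energy with zero-point energy above the reactant at its lowest located minimum at ωB97M-V/def2-TZVP//B3LYP-D3(BJ)/def2-SVP in the gas phase.

Enthalpy comes next, and I note a barrier of 19.5 kcal/mol in enthalpy above the reactant at its lowest located minimum at ωB97M-V/def2-TZVP//B3LYP-D3(BJ)/def2-SVP in the gas phase.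

On to free energy, where I get a barrier of 20.1 kcal/mol in free energy (harmonic, 1 atm) above the reactant at its lowest located minimum at ωB97M-V/def2-TZVP//B3LYP-D3(BJ)/def2-SVP in the gas phase.

Now I take the low modes after Grimme and find a barrier of 19.9 kcal/mol in free energy (low modes after Grimme, 1 atm) above the reactant at its lowest located minimum at ωB97M-V/def2-TZVP//B3LYP-D3(BJ)/def2-SVP in the gas phase.

Next is the standard state, starting from the harmonic treatment, and here I have a barrier of 20.1 kcal/mol in free energy (harmonic, 1 M) above the reactant at its lowest located minimum at ωB97M-V/def2-TZVP//B3LYP-D3(BJ)/def2-SVP in the gas phase.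

The same standard state with the Grimme treatment gives a barrier of 19.9 kcal/mol in free energy (low modes after Grimme, 1 M) above the reactant at its lowest located minimum at ωB97M-V/def2-TZVP//B3LYP-D3(BJ)/def2-SVP in the gas phase.

Now the zero. One molecule stands on the left. So far I have counted from the reactant at its lowest located minimum. The path has its own minimum at the reactant end, and I check that starting point as well. From it I get a barrier of 23.1 kcal/mol in electronic energy above the minimum at the reactant end of the path at ωB97M-V/def2-TZVP//B3LYP-D3(BJ)/def2-SVP in the gas phase.

Where does the step lead?

I find a reaction energy in electronic energy between the minima at the two ends of the path at B3LYP-D3(BJ)/def2-SVP in the gas phase that comes to -10.4 kcal/mol.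

I also find a reaction energy in electronic energy between the minima at the two ends of the path at ωB97M-V/def2-TZVP//B3LYP-D3(BJ)/def2-SVP in the gas phase that comes to -5.8 kcal/mol.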